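Which bonds change in the step `[CH3:5][OH:7].CC(C)C[N:1]=[C:4](C)C>>[CH2:5]=[O:7].CC(C)C[NH:1][CH:4](C)C`, and what does its barrier come to in two kinds of calculation?

H5-C4 and H7-N1 have to form, and H5-C5 and O7-H7 have to break; C5-O7 rises to a double bond and C4-N1 drops to a single bond. The step drawn here, read from left to right, is an uncatalysed transfer of two hydrogens from an alcohol to an imine.

The alcohol is methanol, `[CH3:5][OH:7]`. Its C5 carries three hydrogens, H5 among them, and its O7 carries H7 as its one hydrogen. The imine is `C[C:4](C)=[N:1]CC(C)C`, with a double bond between C4 and N1. C4 carries two methyl groups and N1 carries an isobutyl group, a methylene end joined to a carbon with two methyl groups of its own. Neither C4 nor N1 bears a hydrogen as drawn. Both molecules are neutral, with no formal charge on any atom.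

The two hydrogens that change partners stand on neighbouring atoms of methanol, and they end on neighbouring atoms of the imine: H5 passes from carbon to carbon, from C5 to C4, and H7 passes from oxygen to nitrogen, from O7 to N1. Two molecules enter the step and two leave it, and no bond forms between the heavy atoms of the two partners. The methyl groups on C4, the isobutyl group on N1 and the two remaining hydrogens on C5 stay as drawn.

The new amine `CC(C)C[NH:1][CH:4](C)C` has C4 bearing the former H5 and N1 bearing the former H7. The other product is formaldehyde, `[CH2:5]=[O:7]`, in which C5 keeps two hydrogens and O7 bears the double bond alone.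

Gas phase, electronic energies, barriers from the separated molecules; the geometries come from B3LYP-D3(BJ)/def2-SVP. 17.9 kcal/mol at B3LYP-D3(BJ)/def2-SVP, 23.4 kcal/mol at B3LYP-D3(BJ)/def2-TZVP: this step's barrier moves by +5.5 kcal/mol between the two. The 62 steps of its class computed alike show +5.8 kcal/mol in the median for that change, eight of ten between +5.1 kcal/mol and +6.8 kcal/mol: this step lies inside that span. Add the class's median to a barrier at B3LYP-D3(BJ)/def2-SVP: in eight of ten or more of these steps the sum lay within 1.0 kcal/mol of the barrier at B3LYP-D3(BJ)/def2-TZVP; on a next step of the class allow for as much. This step's own sum, 23.7 kcal/mol, misses its barrier at B3LYP-D3(BJ)/def2-TZVP by 0.3 kcal/mol: within the allowance; with nothing added the two barriers lie 5.5 kcal/mol apart; this step is itself among the 62 steps counted.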